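Question: how high is the barrier for the exo cycloaddition of `C=C/C=C/[N+](=O)[O-]` to `O=C1C=CCO1`, and what does that figure depend on?

Start with the drawn structures. In the diene `O=[N+]([O-])/[CH:2]=[CH:8]/[CH:1]=[CH2:7]` the nitro group sits on the terminal carbon C2, while the other terminus, C7, is a plain methylene end. In the dienophile `O=C1OC[CH:4]=[CH:9]1` the double bond C4-C9 lies inside a five-membered lactone ring; C9 is attached to the carbonyl carbon and C4 to the ring methylene next to oxygen. The bonds C7-C4 and C2-C9 form. C7-C1, C8-C2 and C4-C9 each drop to a single bond, and C1-C8 rises to a double bond. The reacting atoms form a ring of six atoms, and the product is `O=C1OC[C@H]2CC=C[C@H]([N+](=O)[O-])[C@@H]12`.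

The forecaster reasoned that both partners carry electron-withdrawing groups, so that neither electronic pairing would be strongly helped. It reasoned that the frontier-orbital gap should therefore stay fairly wide and that the reaction should be slower than a donor and acceptor pair. The barrier was expected near the middle of the range for thermal cycloadditions of this kind. For the reaction energy the forecaster argued that two new sigma bonds would replace two pi bonds, which should make the product side strongly preferred.

The convention comes next: unless something else is named, an energy here is an electronic energy at ωB97M-V/def2-TZVP on geometries from B3LYP-D3(BJ)/def2-SVP in the gas phase, and a barrier is counted from the separated molecules. For this saddle point the calculation gives a barrier in electronic energy above the separated molecules at ωB97M-V/def2-TZVP//B3LYP-D3(BJ)/def2-SVP in the gas phase that comes to 23.1 kcal/mol. On the height of the climb, the blind forecast of 22.0 kcal/mol for the barrier in electronic energy above the separated molecules at ωB97M-V/def2-TZVP//B3LYP-D3(BJ)/def2-SVP in the gas phase came out 1.1 kcal/mol too low, which counts as a hit. Between the two sides lies a reaction energy of -44.5 kcal/mol in electronic energy between the separate, relaxed molecules of the two sides at ωB97M-V/def2-TZVP//B3LYP-D3(BJ)/def2-SVP in the gas phase. The blind forecast of -35.0 kcal/mol for the reaction energy in electronic energy between the separate, relaxed molecules of the two sides at ωB97M-V/def2-TZVP//B3LYP-D3(BJ)/def2-SVP in the gas phase came out 9.5 kcal/mol too high.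

The same saddle point carries other figures at other levels: on the geometries optimised at B3LYP-D3(BJ)/def2-SVP, the saddle point's and those of the minima on both sides, the barrier in electronic energy above the separated molecules in the gas phase comes to 15.9 kcal/mol at B3LYP-D3(BJ)/def2-SVP, 26.5 kcal/mol at B3LYP/6-31G(d), 20.0 kcal/mol at ωB97X-D/def2-SVP, 24.6 kcal/mol at ωB97X-D/def2-TZVP and 23.1 kcal/mol at ωB97M-V/def2-TZVP. Each can be referred to the level of the geometry. Set against B3LYP-D3(BJ)/def2-SVP, ωB97X-D/def2-SVP//B3LYP-D3(BJ)/def2-SVP raises the barrier, counted from the separated molecules, by 4.1 kcal/mol, both in electronic energy in the gas phase. Set against B3LYP-D3(BJ)/def2-SVP, ωB97X-D/def2-TZVP//B3LYP-D3(BJ)/def2-SVP raises the barrier, counted from the separated molecules, by 8.6 kcal/mol, both in electronic energy in the gas phase. Set against B3LYP-D3(BJ)/def2-SVP, B3LYP/6-31G(d)//B3LYP-D3(BJ)/def2-SVP raises the barrier, counted from the separated molecules, by 10.5 kcal/mol, both in electronic energy in the gas phase.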